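`C[C:3](O)=[O:1].C/[CH:4]=[CH:9]/O`

Four atoms make up the ring in which the bonds change at the saddle point of this step: C3, O1, C4 and C9. They come from two molecules. In `C[C:3](O)=[O:1]`, C3 carries a methyl group and a hydroxyl group and is doubly bonded to O1. In `C/[CH:4]=[CH:9]/O`, C4 carries a methyl group, C9 carries a hydroxyl group, and these two carbons are doubly bonded to each other. The product `C[C:3]1(O)[O:1][CH:4](C)[CH:9]1O` holds a four-membered ring of C3, O1, C4 and C9, and each methyl and hydroxyl group stays on the carbon that bore it. Reading the two sides against each other, C3-C9 forms and O1-C4 forms, C9-C4 drops to a single bond, and C3-O1 drops to a single bond. The product contains every atom of the two reactants.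

The saddle point and the minima on both sides were optimised at B3LYP-D3(BJ)/def2-SVP in the gas phase. Every other level here is a single point on those geometries. How high is the barrier at the geometry's own level? What do the other levels give for this saddle point, and how far does each number lie from the first? What does the dispersion term contribute?

What follows is electronic energy at B3LYP-D3(BJ)/def2-SVP in the gas phase wherever nothing else is named, with each barrier counted from the separated molecules. On this basis the calculation gives a barrier in electronic energy above the separated molecules at B3LYP-D3(BJ)/def2-SVP in the gas phase that comes to 63.8 kcal/mol. Three single points stand beside it. The first of them gives a barrier in electronic energy above the separated molecules at B3LYP/def2-SVP//B3LYP-D3(BJ)/def2-SVP in the gas phase that comes to 69.9 kcal/mol. The second yields a barrier in electronic energy above the separated molecules at M06-2X/def2-TZVP//B3LYP-D3(BJ)/def2-SVP in the gas phase that comes to 66.0 kcal/mol. For the third, the calculation arrives at a barrier in electronic energy above the separated molecules at ωB97M-V/def2-TZVP//B3LYP-D3(BJ)/def2-SVP in the gas phase that comes to 64.5 kcal/mol.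

Now the shifts, taken in the same sequence. The dispersion term belongs to the geometry's own level, and the calculation isolates it: at B3LYP-D3(BJ)/def2-SVP, in electronic energy, the D3(BJ) dispersion term lowers the barrier, counted from the separated molecules, by 6.1 kcal/mol. For the second single point, going from B3LYP-D3(BJ)/def2-SVP to M06-2X/def2-TZVP//B3LYP-D3(BJ)/def2-SVP, in electronic energy in the gas phase, raises the barrier, counted from the separated molecules, by 2.1 kcal/mol. The same reference serves for the third single point, where going from B3LYP-D3(BJ)/def2-SVP to ωB97M-V/def2-TZVP//B3LYP-D3(BJ)/def2-SVP, in electronic energy in the gas phase, moves the barrier, counted from the separated molecules, by 0.6 kcal/mol, which counts as about the same.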